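Which bonds are lost and which are new when the bicyclic lactone below splits into two molecules, and what reaction energy does the step have?

In the drawn reaction `COC(=O)[C@@]1(CO)C[C@@H:1]2[C:8](=O)[O:5][C@H:6]1[CH:2]=[CH:3]2>>O=[C:8]=[O:5].COC(=O)[C@@]1(CO)C[CH:1]=[CH:3][CH:2]=[CH:6]1`, the two bridgeheads of the reactant are C1 and C6: C1 carries the lactone carbonyl carbon C8, C6 carries the lactone oxygen O5, and each bridgehead has one hydrogen. The ring carbon next to C6 bears a methyl ester group and a hydroxymethyl group, and the ring carbon next to C1 is a methylene group.

As drawn, from left to right, this step is a retro-Diels-Alder loss of carbon dioxide from the bicyclic adduct of a 2-pyrone and an alkene.

The reactant is one molecule: a six-membered carbon ring with a two-atom lactone bridge across it and one ring double bond, C3-C2. The product side holds two separate molecules. One is carbon dioxide, built from C8, O5 and the carbonyl oxygen already on C8. The other is a cyclohexadiene, the former carbon ring with two ring double bonds.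

C1-C8 breaks and C6-O5 breaks; these are the two single bonds that tie the bridge to the ring. No link appears between atoms that were apart in the reactant: the new bonds are double bonds on existing links. C1-C3 rises to a double bond, C2-C6 rises to a double bond, and C3-C2 drops to a single bond. In the bridge, O5-C8 rises to a double bond. Each of C1 and C6 has four neighbours in the reactant and three in the product. C8 ends bonded to two oxygens alone, and O5 to C8 alone.

In this class one molecule becomes two; geometries, harmonic frequencies and energies are all computed at B3LYP-D3(BJ)/def2-SVP in the gas phase; both reaction energies are taken between the separate, relaxed molecules of the two sides, the reactant side's energy being taken off the product side's; 298.15 K, every species an ideal gas at 1 atm. For this step the calculation gives a reaction energy of -3.0 kcal/mol in electronic energy and of -18.1 kcal/mol in free energy: its correction is -15.1 kcal/mol. -12.8 kcal/mol is the entropy term by itself: splitting one molecule into two trades vibration for translation and rotation; zero-point energy and thermal enthalpy make up the other -2.3 kcal/mol of the correction. Over all 8,144 computed steps in which one molecule becomes two, whatever their class, none larger than 24 non-hydrogen atoms, around a median of -15.1 kcal/mol, four in five of the corrections lie from -17.1 kcal/mol to -13.3 kcal/mol; where no class is known, take 15.1 kcal/mol off the electronic reaction energy and keep a margin of 2.0 kcal/mol. The margin is too narrow for some kinds of splitting, though, which take off about 18 kcal/mol. Narrowed to this class (384 counted steps) the median correction is -15.2 kcal/mol and four in five fall between -15.6 kcal/mol and -14.8 kcal/mol; the step told here stands inside that range. To estimate the reaction energy in free energy of a further step of this class, take 15.2 kcal/mol off its electronic reaction energy and allow 0.4 kcal/mol, that range's farthest reach from its median; neither margin says how accurate a reaction energy is at this level: each measures the spread of the correction. For this step the coarser estimate, -18.1 kcal/mol, meets the computed value to the tenth. The class's rule, worked likewise: -3.0 kcal/mol less 15.2 kcal/mol gives -18.2 kcal/mol, 0.1 kcal/mol from the computed -18.1 kcal/mol, inside the class's margin of 0.4 kcal/mol; of the two the rule by the count of molecules lands nearer.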